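Let us start with what the forecaster had in front of it and what it lacked. It had the two drawn structures, the list of bonds that change, the level and the medium. It had no geometry, no energy, no bond order. On the board the reactant is `C=C(O)/N=C(/C)CC` and the product is `C[C-]=[N+]=C(O)CCC`; with labels the whole step is `C/[C:3](=[N:7]/[C:1](O)=[CH2:4])[CH2:9]C>>C[C-:3]=[N+:7]=[C:1](O)[CH2:4][CH2:9]C`.

We can read the drawing ourselves. C3 is the imine carbon; it carries a methyl group and the ethyl group whose methylene carbon is C9. N7 links C3 to C1, and C1 carries the hydroxyl group and the terminal methylene C4. In the step C9-C3 breaks and C9-C4 forms. The ethyl group therefore ends up on C4 as part of a propyl chain on C1. In the product as drawn, C3 bears a formal negative charge, N7 a formal positive charge, and C1-N7 rises to a double bond while C1-C4 drops to a single bond.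

Now the forecast. The forecaster reasoned that a saturated alkyl carbon would be a poor migrating group, since it thought that such a carbon has no orbital free to support partial bonding at both ends. It expected that the old bond would have to be almost ruptured while the new one develops. The forecaster judged that the methyl and hydroxyl groups would give only slight help to the charges drawn in the product. It expected a charge-separated product to cost a great deal of energy. From a costly and orbitally disfavoured shift the forecaster inferred that the barrier should be very large. It also expected the transition state to look like the product, with the new bond developed and the old bond stretched, and it guessed the two lengths accordingly.

We turn to the calculation, geometry before energy. We want to know where C9 sits between its two partners at the saddle point. The old bond starts from a C9-C3 distance of 1.52 Å at the reactant end of the path, and the new one ends at a C9-C4 distance of 1.53 Å at the product end of the path. Between those two ends, the optimised saddle point has a C9-C4 distance of 2.13 Å at the transition state. For the new bond, the forecast of 2.10 Å for C9-C4 is 0.03 Å shorter than the calculated value and counts as a hit. The departing contact comes next, with a C9-C3 distance of 2.34 Å. The forecast of 2.40 Å for C9-C3 is 0.06 Å longer than the calculated value and counts as a hit.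

Lengths alone do not tell us how much bonding is left, and for that we need a convention: by bond order is meant the Wiberg bond order in the IAO basis, by charge the IAO charge, at B3LYP-D3(BJ)/def2-SVP. With it, the migrating carbon shows a C9-C4 bond order of 0.49 at the transition state and a C9-C3 bond order of 0.39. The backbone responds in the same structure, with a C1-C4 bond order of 1.34 and a C1-N7 bond order of 1.31. Counted as progress, C9-C4 has covered 48% of the way to its product bond order, and C9-C3 has covered 60% of the way to its product bond order. Over both, the two forming and breaking bonds have made 54% of their change in bond order on average. The computed path adds that the path has a single stage, with a synchronicity of 0.89 at the transition state. As to where that places the saddle point along the path, the blind forecast that the transition state would be late does not hold: the transition state is central.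

The charges deserve one look, each beside its starting value. C3 goes from a charge of 0.21 e on C3 at the reactant end of the path to a charge of 0.04 e on C3 at the transition state. For the migrating carbon we find a charge of -0.27 e on C9 at the reactant end of the path and a charge of -0.25 e on C9 at the transition state. The receiving carbon has a charge of -0.43 e on C4 at the reactant end of the path and a charge of -0.31 e on C4 at the transition state.

What remains is the energy, and we fix the convention once: unless something else is named, an energy here is an electronic energy at ωB97M-V/def2-TZVP on geometries from B3LYP-D3(BJ)/def2-SVP in the gas phase, and a barrier is counted from the minimum at the reactant end of the path. The two ends of the path are separated by a reaction energy of 31.6 kcal/mol in electronic energy between the minima at the two ends of the path at ωB97M-V/def2-TZVP//B3LYP-D3(BJ)/def2-SVP in the gas phase. For the climb to the saddle point the calculation gives a 91.7 kcal/mol barrier in electronic energy above the minimum at the reactant end of the path at ωB97M-V/def2-TZVP//B3LYP-D3(BJ)/def2-SVP in the gas phase. Set against that height, the blind forecast of 65.0 kcal/mol for the barrier in electronic energy above the minimum at the reactant end of the path at ωB97M-V/def2-TZVP//B3LYP-D3(BJ)/def2-SVP in the gas phase lies 26.7 kcal/mol under the calculated value.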